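How do the bonds change in this step, `C=CC[N+:8](=[CH2:1])[O-:2].C1CC1[CH:6]=[CH2:3]>>C=CC[N:8]1[CH2:1][C@@H:6](C2CC2)[CH2:3][O:2]1`, and how high is its barrier?

Start with what has to be made. C1-C6 forms and O2-C3 forms, and those are the two new bonds. C1-N8 drops to a single bond, and C6-C3 drops to a single bond. N8-O2 is drawn single on both sides of the arrow. Nothing in the drawing breaks outright: every pair of atoms joined on the left stays joined on the right.

Now look at what each molecule brings. The molecule on the left is a nitrone: N8 carries the formal plus charge, O2 carries the formal minus charge, and C1 is a methylene end doubly bonded to N8. N8 also carries an allyl group, whose double bond stands unchanged in the product. The molecule on the right is vinylcyclopropane: C3 is the methylene end of its double bond, and C6 is the carbon that bears the cyclopropyl ring. C1 and C3 each carry two hydrogens, and C6 carries one.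

Next, trace the ends. The chain C1, N8, O2 has two ends, and each of them finds one carbon of the double bond: C1 meets C6, and O2 meets C3. Walk around the product from N8 through C1, C6, C3 and O2 and back to N8, and you have closed a ring of five atoms, an isoxazolidine. The cyclopropyl ring ends up on C6, the ring carbon between C1 and C3, and it is drawn intact. C6 is now a stereocentre, drawn with one definite configuration. The formal charges on N8 and O2 are gone from the product.

All of this belongs to one step, and at its saddle point the reacting atoms form a ring of five atoms, with the exo shape.

No structure was relaxed in a solvent: each number there rests on single points at the gas-phase geometries and is set against the gas phase; energies are electronic, at B3LYP-D3(BJ)/def2-SVP, the barrier counted from the complex of the two partners; 0.5 kcal/mol or less counts as about the same.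

For this step the calculation finds a barrier of 16.9 kcal/mol in the gas phase.

For acetonitrile, the conductor-like model raises the barrier by 1.2 kcal/mol; SMD raises it by 0.5 kcal/mol: the second counts as about the same as in the gas phase.

For toluene, the conductor-like model raises the barrier by 0.6 kcal/mol; SMD leaves it unchanged to the tenth of a kcal/mol: the second counts as about the same as in the gas phase.

In the conductor-like model the barrier comes out 0.6 kcal/mol higher in acetonitrile than in toluene.

The charges are IAO charges.

The labelled atoms are C1, the methylene carbon of the nitrone, N8, its nitrogen, O2, its oxygen, and C6 and C3, the two carbons of the vinyl group, and at them C1-C6 and O2-C3 form, C1-N8 and C6-C3 each drop to a single bond, and N8-O2 is drawn single on both sides.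

At the transition state the labelled atoms bear 0.33 e less charge, signs aside, than at the reactant end of the path.

In every 100 steps computed alike whose labelled atoms bear over 0.10 e less charge, signs aside, at the transition state, acetonitrile in the conductor-like model lowers the barrier in 31, raises it in 33 and leaves it about the same in 36: this step belongs to the 33 with the higher barrier; in SMD acetonitrile leaves this step's barrier about the same.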